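The reactant side holds two molecules, `C[C:9](C)=[O+:7][O-:3]` and `N[CH:1]=O`. In the one, the carbon C9 carries two methyl groups and is drawn with a double bond to O7; O7 bears a formal positive charge and is joined by a single bond to the terminal oxygen O3, which bears a formal negative charge. The other molecule is an amide of one carbon: C1 holds an amino group, a doubly bonded oxygen and the hydrogen H1. The product, `C[CH:9](C)[O:7][O:3][C:1](N)=O`, is a single chain in which C9 now carries the former H1 and the O7-O3 link runs on to C1. Reading from one drawing to the next, C1-O3 forms, C9-H1 forms, C1-H1 breaks, and C9-O7 drops to a single bond. The hydrogen thus changes its carbon, while the terminal oxygen takes the place that it leaves on C1. The link between O7 and O3 is drawn single on both sides, and both formal charges are gone in the product.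

Where does the path begin? In the calculation, at the reactant end of the path the two partners lie side by side in one complex. How far has each of the four bonds come at the saddle point?

Bond by bond, the Wiberg order (IAO basis, at B3LYP-D3(BJ)/def2-SVP) at the reactant end of the path, then at the transition state, then at the product end: C1-O3 0.00, 0.32, 0.97; C9-H1 0.00, 0.36, 0.93; C1-H1 0.89, 0.54, 0.00; C9-O7 1.49, 1.20, 0.92.

Three of these bonds are made or broken outright, and all three meet at C1 or at H1. Do they change by equal shares? By the computed measure, the synchronicity at the transition state is 0.94: it is counted only over the bonds that form or break (C1-O3, C9-H1 and C1-H1), not over those that only change their order, and 1 would mean that all of them have gone through the same share of their change in bond order.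

The drawing places its formal charges on the two oxygen atoms. What do the computed charges on the five named atoms show at the three places?

The IAO charges on the named atoms, at B3LYP-D3(BJ)/def2-SVP, in e, each at the reactant end of the path, at the transition state and at the product end: O3 -0.48, -0.40, -0.21; C1 0.30, 0.42, 0.59; H1 0.09, 0.07, 0.12; C9 0.35, 0.27, 0.12; O7 0.01, -0.10, -0.24.

Two atoms are singled out. O7 is the inner oxygen, bonded to C9 on one side and to O3 on the other, the one drawn with the positive formal charge. The calculation finds that among the named atoms O7 has become more negative by 0.11 e on the way to the transition state, more than any other. C1 is the amide carbon, flanked by the amino group and the carbonyl oxygen, and it is the atom that exchanges H1 for O3. For this side, among the named atoms C1 has become more positive by 0.12 e on the way to the transition state, more than any other. On which part of the path does the redistribution lie? Along the computed path, most of the shift in charge on the named atoms comes after the transition state.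

How high is the saddle point? The step has a 21.3 kcal/mol barrier in electronic energy above the separated molecules at ωB97M-V/def2-TZVP//B3LYP-D3(BJ)/def2-SVP in the gas phase.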